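The 3,5-difluorophenyl member: `C[C:4]1(C)[CH:1]=[CH:9][CH:2]=[C:6](c2cc(F)cc(F)c2)[S:7]1>>C[C:4](C)=[CH:1]/[CH:9]=[CH:2]\[C:6](c1cc(F)cc(F)c1)=[S:7]`. The ethoxy member: `CCO[C:6]1=[CH:2][CH:9]=[CH:1][C:4](C)(C)[S:7]1>>CCO[C:6](/[CH:2]=[CH:9]\[CH:1]=[C:4](C)C)=[S:7]`. Taken from left to right as drawn, each of the two reactions is a six-electron ring opening of a 2H-thiopyran, in which the bond from sulfur to the saturated ring carbon breaks, to an open-chain thiocarbonyl compound with a cis middle double bond.

The ring skeleton and its atom labels are common to the two reactions. On the left-hand side of both the 3,5-difluorophenyl member and the ethoxy member stands a six-membered ring of one sulfur and five carbons, running S7, C4, C1, C9, C2, C6 and back to S7. C4 is the saturated ring carbon and carries two methyl groups. C1 and C9 share a double bond, and so do C2 and C6. The right-hand side of each reaction is an open chain with S7 as a terminal atom. S7-C4 breaks, and the ring is gone. S7-C6 rises to a double bond. C4-C1 rises to a double bond. C9-C2 rises to a double bond. C1-C9 drops to a single bond. C2-C6 drops to a single bond.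

The one group that is changed stands on C6. In the 3,5-difluorophenyl member it is a phenyl ring bearing two fluorines, joined to C6 through a ring carbon. In the ethoxy member it is an ethoxy group, joined to C6 through its oxygen. On both sides the group sits directly on C6, an atom whose bonds change, and C6 is bonded to S7, one end of the bond that breaks.

Lower means further towards the negative; at 1.0 kcal/mol or less apart, two reaction energies are too close to call; what is compared throughout is the electronic reaction energy in the gas phase; structures are not part of the comparison: reactants and products are those optimised at B3LYP-D3(BJ)/def2-SVP for both levels; for both members the reaction energy is taken between the reactant and the product, each at its lowest located minimum, right-hand side less left-hand side. For the reaction energy at B3LYP/def2-SVP the calculation returns 10.0 kcal/mol for the 3,5-difluorophenyl member and -5.0 kcal/mol for the ethoxy member: the ethoxy member is lower in reaction energy by 15.0 kcal/mol. At B3LYP-D3(BJ)/def2-SVP, 14.0 kcal/mol is computed as the reaction energy of the 3,5-difluorophenyl member, -1.3 kcal/mol as that of the ethoxy member; the ethoxy member's reaction energy is the lower of the two, by 15.3 kcal/mol. On paper, the ethoxy member's reaction forwards and the 3,5-difluorophenyl member's backwards add up to an exchange, whose energy is the ethoxy member's reaction energy less the 3,5-difluorophenyl member's. As the level changes, the 3,5-difluorophenyl member's reaction energy shifts by +4.0 kcal/mol, the ethoxy member's by +3.7 kcal/mol; with its sign, the difference is -15.0 kcal/mol before and -15.3 kcal/mol after the change, 0.3 kcal/mol apart. From 242 reactions of this class 263 pairs were formed and counted: 0.3 kcal/mol is the median size of a difference's change, 3.0 kcal/mol that of a reaction energy's shift; in eight pairs out of ten the change is 1.5 kcal/mol or less; 220 pairs can be ranked at B3LYP/def2-SVP, and at B3LYP-D3(BJ)/def2-SVP the ranking is unchanged in 215, reversed in none and lost, as too close, in 5; this pair is one of the pairs counted for the class. For a pair of the class that was not counted, carry the difference at B3LYP/def2-SVP over unchanged; eight times out of ten the difference at B3LYP-D3(BJ)/def2-SVP lies within 1.5 kcal/mol of that; in 215 of the 220 ranked pairs the lower member stays the same; for a single reaction energy the median shift is 3.0 kcal/mol: at least twice a difference's 0.3 kcal/mol; agreement between the two settings is counted; the accuracy of either level is a separate matter. This pair's own difference changes by 0.3 kcal/mol between the two settings, within the rule's 1.5 kcal/mol; the ethoxy member stays the lower member, at B3LYP/def2-SVP and at B3LYP-D3(BJ)/def2-SVP.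

How often such an estimate holds was counted on some computed cases of the class; for further cases it may hold less often.

With the geometries unchanged, a better level, ωB97M-V/def2-TZVP, gives reaction energies of +20.6 kcal/mol for the 3,5-difluorophenyl member and +5.5 kcal/mol for the ethoxy member. In electronic energy the step for the ethoxy member is therefore uphill, not downhill.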